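Bonds to keep track of, as drawn in `C[Si](C)(C)O[Si:6]C.CC[SiH3:1]>>CC[SiH2:1][Si@H:6](C)O[Si](C)(C)C`: Si6-Si1 forms, Si6-H1 forms, Si1-H1 breaks. Si6 starts with two groups on it, a methyl group and an oxygen that leads on to a silicon with three methyl groups. Si1 starts with an ethyl group and three hydrogens, H1 among them. So H1 moves from Si1 to Si6, and the two silicon atoms end up joined. As drawn, from left to right, this step is an insertion of a silylene into the Si-H bond of a hydrosilane. The silylene in this step bears a group bonded through oxygen on its silicon.

Questions for myself. How high is the saddle point of this step? Is that height one number, or does it depend on the kind of energy I quote? How far apart do the versions end up?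

Convention for these notes: here the level is ωB97M-V/def2-TZVP//B3LYP-D3(BJ)/def2-SVP in the gas phase, energies are told in electronic energy and a barrier is measured from the separated molecules, save where something else is named. The bare starting value is a 4.7 kcal/mol barrier above the separated molecules, in electronic energy at ωB97M-V/def2-TZVP//B3LYP-D3(BJ)/def2-SVP in the gas phase. From here on the saddle point and the two molecules stay the same, and only the kind of energy moves.

Zero-point energy is the next term to bring in. That version comes out as a 5.7 kcal/mol barrier above the separated molecules, in electronic energy with zero-point energy at ωB97M-V/def2-TZVP//B3LYP-D3(BJ)/def2-SVP in the gas phase. For the shift itself, going from electronic energy to electronic energy with zero-point energy at B3LYP-D3(BJ)/def2-SVP in the gas phase moves the barrier, counted from the separated molecules, by 1.0 kcal/mol: the two values count as about the same.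

Enthalpy is next on the list. The enthalpy of activation is the heat taken up at constant pressure in going from the separated molecules to the saddle point. The calculation has a 5.0 kcal/mol barrier above the separated molecules, in enthalpy at ωB97M-V/def2-TZVP//B3LYP-D3(BJ)/def2-SVP in the gas phase. Going from electronic energy to enthalpy at B3LYP-D3(BJ)/def2-SVP in the gas phase moves the barrier, counted from the separated molecules, by 0.3 kcal/mol: the two values count as about the same.

Now free energy, starting from the harmonic version. Here the step shows an 18.3 kcal/mol barrier above the separated molecules, in free energy (harmonic, 1 atm) at ωB97M-V/def2-TZVP//B3LYP-D3(BJ)/def2-SVP in the gas phase. Going from electronic energy to free energy (harmonic, 1 atm) at B3LYP-D3(BJ)/def2-SVP in the gas phase raises the barrier, counted from the separated molecules, by 13.6 kcal/mol.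

Then the low modes get their own treatment. This version of the barrier is a 19.1 kcal/mol barrier above the separated molecules, in free energy (low modes after Grimme, 1 atm) at ωB97M-V/def2-TZVP//B3LYP-D3(BJ)/def2-SVP in the gas phase. Going from electronic energy to free energy (low modes after Grimme, 1 atm) at B3LYP-D3(BJ)/def2-SVP in the gas phase raises the barrier, counted from the separated molecules, by 14.4 kcal/mol.

Last comes the standard state, for both treatments. The harmonic route arrives at a 16.4 kcal/mol barrier above the separated molecules, in free energy (harmonic, 1 M) at ωB97M-V/def2-TZVP//B3LYP-D3(BJ)/def2-SVP in the gas phase. Going from electronic energy to free energy (harmonic, 1 M) at B3LYP-D3(BJ)/def2-SVP in the gas phase raises the barrier, counted from the separated molecules, by 11.7 kcal/mol. The Grimme route arrives at a 17.2 kcal/mol barrier above the separated molecules, in free energy (low modes after Grimme, 1 M) at ωB97M-V/def2-TZVP//B3LYP-D3(BJ)/def2-SVP in the gas phase. Going from electronic energy to free energy (low modes after Grimme, 1 M) at B3LYP-D3(BJ)/def2-SVP in the gas phase raises the barrier, counted from the separated molecules, by 12.5 kcal/mol.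

Where does the step lead? The end point is `CC[SiH2:1][Si@H:6](C)O[Si](C)(C)C`, with Si1 and the former H1 both bonded to Si6 and the ethyl group still on Si1. The step has a reaction energy that comes to -37.6 kcal/mol between the minima at the two ends of the path, in electronic energy at ωB97M-V/def2-TZVP//B3LYP-D3(BJ)/def2-SVP in the gas phase. The calculation also has a reaction energy that comes to -37.6 kcal/mol between the minima at the two ends of the path, in electronic energy at B3LYP-D3(BJ)/def2-SVP in the gas phase.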